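Groups at the reacting atoms in `O=c1o[cH:1][cH:2][cH:3][c:5]1F.Br[C:8]#[CH:4]>>O=C1O[C@H:1]2[CH:2]=[CH:3][C@:5]1(F)[C:8](Br)=[CH:4]2`, as drawn: C5 carries fluorine and sits beside the ring carbonyl carbon, C1 carries a hydrogen and is bonded to the ring oxygen, C8 carries bromine and C4 a hydrogen. The step drawn here, read from left to right, is a Diels-Alder reaction of a 2-pyrone with an alkyne. Left side, molecule one: a six-membered lactone ring of five carbons and one oxygen, with C2-C1 and C5-C3 as its two carbon-carbon double bonds. Left side, molecule two: a two-carbon alkyne, C8-C4 being its triple bond. Right side: one bicyclic molecule, the two partners joined. New bonds: C5-C8 and C1-C4, each between a ring carbon and an alkyne carbon. No bond is gone outright. C2-C1 drops to a single bond, and C5-C3 drops to a single bond too. C3-C2 rises to a double bond. C8-C4 is a double bond on the product side. C1 and C5 are the bridgeheads, each with four single bonds. Three two-atom bridges link them: the ring oxygen with the carbonyl carbon, C2 with C3, and C4 with C8. Both bridgeheads are drawn as defined stereocentres. Reaction energies are differences between the separate, relaxed molecules of the two sides; only the level of the energy changes: the geometries are those of B3LYP-D3(BJ)/def2-SVP; electronic energies in the gas phase are used throughout. At B3LYP-D3(BJ)/def2-SVP this step's reaction energy is -42.2 kcal/mol; at B3LYP-D3(BJ)/def2-TZVP it is -35.9 kcal/mol, a shift of +6.3 kcal/mol. Among the 389 steps counted for this class, the median shift is +7.0 kcal/mol and eight of ten fall between +6.3 kcal/mol and +8.0 kcal/mol; this step, one of those counted, lies at the lower end of that span. For a further step of this class, its reaction energy at B3LYP-D3(BJ)/def2-SVP plus 7.0 kcal/mol stands for the one at B3LYP-D3(BJ)/def2-TZVP, usually to within 1.0 kcal/mol, that span's farthest reach from its median; that margin is on the change of level alone. On this step: -42.2 kcal/mol plus 7.0 kcal/mol gives -35.2 kcal/mol; the value computed at B3LYP-D3(BJ)/def2-TZVP is -35.9 kcal/mol, 0.7 kcal/mol away, inside the margin.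

How often such an estimate holds was counted on some computed cases of the class; for further cases it may hold less often.

On the same geometries the more reliable ωB97M-V/def2-TZVP gives this step a reaction energy of -44.5 kcal/mol.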